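`[CH2:4]=[CH:2][CH:8]=[CH2:6].C/[CH:5]=[CH:1]/[N+](=O)[O-]`

Six carbon atoms, C4, C2, C8, C6, C1 and C5, make up the ring in which every bond of this step changes at the saddle point, and the calculation finds that saddle point in its exo form. The four carbons of the diene `[CH2:4]=[CH:2][CH:8]=[CH2:6]` supply C4, C2, C8 and C6; the remaining two, C5 and C1, are the alkene carbons of `C/[CH:5]=[CH:1]/[N+](=O)[O-]`, where C5 bears the methyl group and C1 the nitro group. As drawn, C4-C5 forms and C6-C1 forms. C4-C2 drops to a single bond, C8-C6 drops to a single bond and C5-C1 drops to a single bond, while C2-C8 rises to a double bond. The product `C[C@@H]1CC=CC[C@H]1[N+](=O)[O-]` is a cyclohexene with the methyl and nitro groups on neighbouring ring carbons.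

The saddle point and the minima on both sides were optimised at B3LYP-D3(BJ)/def2-SVP in the gas phase; every other level treated below is a single point on those geometries. Two questions are open. How high is the barrier at each level? By how much does each level differ from the geometry's own? On conventions, what follows is electronic energy at B3LYP-D3(BJ)/def2-SVP in the gas phase wherever nothing else is named, with each barrier counted from the separated molecules.

For the barriers, on the geometries optimised at B3LYP-D3(BJ)/def2-SVP, the saddle point's and those of the minima on both sides, the barrier in electronic energy above the separated molecules in the gas phase comes to 10.9 kcal/mol at B3LYP-D3(BJ)/def2-SVP, 20.9 kcal/mol at B3LYP/def2-SVP, 16.0 kcal/mol at M06-2X/def2-TZVP, 9.2 kcal/mol at PBE0-D3(BJ)/def2-SVP, 12.2 kcal/mol at PBE0-D3(BJ)/def2-TZVP and 18.7 kcal/mol at ωB97X-D/def2-TZVP.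

The reaction energies are a separate matter. The geometry's own level yields a reaction energy of -47.8 kcal/mol in electronic energy between the separate, relaxed molecules of the two sides at B3LYP-D3(BJ)/def2-SVP in the gas phase. With the dispersion term left out, the result is a reaction energy of -39.5 kcal/mol in electronic energy between the separate, relaxed molecules of the two sides at B3LYP/def2-SVP//B3LYP-D3(BJ)/def2-SVP in the gas phase. Next in the series stands a reaction energy of -47.6 kcal/mol in electronic energy between the separate, relaxed molecules of the two sides at M06-2X/def2-TZVP//B3LYP-D3(BJ)/def2-SVP in the gas phase. The two levels built on the third functional follow, one basis set after the other, beginning with a reaction energy of -57.8 kcal/mol in electronic energy between the separate, relaxed molecules of the two sides at PBE0-D3(BJ)/def2-SVP//B3LYP-D3(BJ)/def2-SVP in the gas phase. Its companion returns a reaction energy of -51.4 kcal/mol in electronic energy between the separate, relaxed molecules of the two sides at PBE0-D3(BJ)/def2-TZVP//B3LYP-D3(BJ)/def2-SVP in the gas phase. The series closes with a reaction energy of -48.3 kcal/mol in electronic energy between the separate, relaxed molecules of the two sides at ωB97X-D/def2-TZVP//B3LYP-D3(BJ)/def2-SVP in the gas phase.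

What remains is the difference of each barrier from that of the geometry's own level, taken in the same order. As to the dispersion term, at B3LYP-D3(BJ)/def2-SVP, in electronic energy, the D3(BJ) dispersion term lowers the barrier, counted from the separated molecules, by 10.0 kcal/mol. Among the single points, set against B3LYP-D3(BJ)/def2-SVP, M06-2X/def2-TZVP//B3LYP-D3(BJ)/def2-SVP raises the barrier, counted from the separated molecules, by 5.1 kcal/mol, both in electronic energy in the gas phase. Then, set against B3LYP-D3(BJ)/def2-SVP, PBE0-D3(BJ)/def2-SVP//B3LYP-D3(BJ)/def2-SVP lowers the barrier, counted from the separated molecules, by 1.7 kcal/mol, both in electronic energy in the gas phase. With the other basis set, set against B3LYP-D3(BJ)/def2-SVP, PBE0-D3(BJ)/def2-TZVP//B3LYP-D3(BJ)/def2-SVP raises the barrier, counted from the separated molecules, by 1.2 kcal/mol, both in electronic energy in the gas phase. Finally, set against B3LYP-D3(BJ)/def2-SVP, ωB97X-D/def2-TZVP//B3LYP-D3(BJ)/def2-SVP raises the barrier, counted from the separated molecules, by 7.7 kcal/mol, both in electronic energy in the gas phase.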